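`COC(=O)c1ccc([S@@:9](=O)[O:8][CH2:5][CH:6]=[CH2:4])cc1>>COC(=O)c1ccc([S:9](=O)([CH2:4][CH:6]=[CH2:5])=[O:8])cc1`

`O=[S@@:9](c1ccccc1)[O:8][CH2:5][CH:6]=[CH2:4]>>O=[S:9](c1ccccc1)([CH2:4][CH:6]=[CH2:5])=[O:8]`

Taken from left to right as drawn, the one reaction is a [2,3] rearrangement of an allyl sulfinate to an allyl sulfone and so is the other.

In both the 4-(methoxycarbonyl)phenyl member and the phenyl member, the left-hand side is an allyl sulfinate. Its allyl chain runs from the methylene carbon C5 through C6 to the terminal alkene carbon C4, and C5 is tied through O8 to the sulfur atom S9. S9 also carries a doubly bonded oxygen and an aryl ring. The right-hand side of each reaction is an allyl sulfone: the allyl chain hangs on S9 by its other end, C4, and S9 carries two doubly bonded oxygens, O8 among them. The changes of bonding are the same for both reactions. The right-hand side has the new bond C4-S9, and C5-O8 is lost. O8-S9 rises to a double bond. C6-C5 rises to a double bond, and C4-C6 drops to a single bond, which leaves C5 as the terminal methylene carbon of the alkene.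

The one group changed from one member to the other is the aryl group on S9: a 4-(methoxycarbonyl)phenyl ring in the 4-(methoxycarbonyl)phenyl member, a phenyl ring in the phenyl member. On both sides of each reaction this ring is bonded directly to S9, an atom whose bonds change. The ester group that distinguishes the two members stands further off, at the ring position para to the carbon bearing S9, where the phenyl member has a hydrogen atom.

The structures of reactants and products were optimised once, at B3LYP-D3(BJ)/def2-SVP, and both levels use them; neither the kind of energy nor the medium changes: each number is an electronic reaction energy in the gas phase; a reaction energy is, for both members, the difference between the reactant and the product, each at its lowest located minimum, left-hand side subtracted from right-hand side; lower means further towards the negative; at 1.0 kcal/mol or less apart, two reaction energies are too close to call.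

For the reaction energy at B3LYP-D3(BJ)/def2-SVP the calculation returns 2.5 kcal/mol for the 4-(methoxycarbonyl)phenyl member and 0.4 kcal/mol for the phenyl member: the phenyl member is lower in reaction energy by 2.1 kcal/mol.

At B3LYP-D3(BJ)/def2-TZVP, -11.5 kcal/mol is computed as the reaction energy of the 4-(methoxycarbonyl)phenyl member, -13.4 kcal/mol as that of the phenyl member: the phenyl member is lower in reaction energy by 1.9 kcal/mol.

Subtracting the 4-(methoxycarbonyl)phenyl member's reaction energy from the phenyl member's gives the energy of a formal exchange: the phenyl member's reaction forwards, the 4-(methoxycarbonyl)phenyl member's backwards.

Between B3LYP-D3(BJ)/def2-SVP and B3LYP-D3(BJ)/def2-TZVP the shifts in reaction energy are -14.0 kcal/mol for the 4-(methoxycarbonyl)phenyl member, -13.8 kcal/mol for the phenyl member: the difference goes from -2.1 kcal/mol to -1.9 kcal/mol, a change of 0.2 kcal/mol.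

For this class the count runs over 97 pairs, which draw on 65 reactions: this change of level shifts a reaction energy by 14.0 kcal/mol and the difference within a pair by 0.4 kcal/mol, median sizes; in eight pairs out of ten the difference changes by at most 0.8 kcal/mol; of 62 pairs with a lower member at B3LYP-D3(BJ)/def2-SVP, that member is still the lower at B3LYP-D3(BJ)/def2-TZVP in 54, the other one in none, and the call is too close in 8; this pair was itself counted.

Looking ahead to the next pair of this class, the difference at B3LYP-D3(BJ)/def2-SVP is kept as the estimate at B3LYP-D3(BJ)/def2-TZVP, with 0.8 kcal/mol either way covering eight cases out of ten; of the 62 ranked pairs the ranking survives in 54; single reaction energies are shifted at least twice as much, 14.0 kcal/mol against 0.4 kcal/mol in the median; the accuracy of either level is not what these counts test.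

Carried over unchanged, this pair's difference would be off by 0.2 kcal/mol, within the 0.8 kcal/mol allowed; at B3LYP-D3(BJ)/def2-SVP as at B3LYP-D3(BJ)/def2-TZVP, the lower reaction energy belongs to the phenyl member.

How often such an estimate holds was counted on some computed cases of the class; for further cases it may hold less often.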